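The ring in which the bonds change holds six reacting atoms, labelled in `C[C:6]([CH:9]=[CH2:3])=[CH2:2].O=[N+]([O-])[C:4]#[C:1]C(F)(F)F>>C[C:6]1=[CH:9][CH2:3][C:4]([N+](=O)[O-])=[C:1](C(F)(F)F)[CH2:2]1`. C2, C6, C9 and C3 belong to the diene `[CH2:3]=[CH:9][C:6](=[CH2:2])C`, and C4 and C1 belong to `O=[N+]([O-])[C:4]#[C:1]C(F)(F)F`, which carries a nitro group on C4 and a trifluoromethyl group on C1. Two bonds form, C3-C4 and C2-C1. In the product `C[C:6]1=[CH:9][CH2:3][C:4]([N+](=O)[O-])=[C:1](C(F)(F)F)[CH2:2]1`, C9-C6 is drawn as a double bond, C6-C2 and C3-C9 as single bonds, and C4-C1 as a double bond.

The comparison rests on one change. In `[CH2:3]=[CH:9][C:6](=[CH2:2])C#N` a cyano group stands on C6 in the place of the methyl group, and the partner `O=[N+]([O-])[C:4]#[C:1]C(F)(F)F` stays the same. C6 lies inside the reacting ring, yet it is an end of neither new bond. It stands next to C2, an end of C2-C1, and two bonds away from C3, an end of C3-C4. Two questions are open. What does this exchange of groups do to the barrier? And does anything at the transition state differ at the new bond beside the group, at the one beyond C9, or at neither?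

Unless something else is named, an energy here is an electronic energy at ωB97M-V/def2-TZVP on geometries from B3LYP-D3(BJ)/def2-SVP in the gas phase and a barrier is counted from the separated molecules. For the exchange of groups, going from the methyl member to the cyano member raises the barrier in electronic energy above the separated molecules at ωB97M-V/def2-TZVP//B3LYP-D3(BJ)/def2-SVP in the gas phase by 3.3 kcal/mol, from 8.0 kcal/mol to 11.3 kcal/mol.

Now to the transition state of each member. The bond orders are of Wiberg's kind, in the IAO basis, at B3LYP-D3(BJ)/def2-SVP. The bond to ask about next is C2-C1, which ends on the atom beside C6; then comes C3-C4, at the other end of the diene. For these two bonds, the two members are about the same in the mean share of their change in bond order that the two forming bonds have made, the share of its change in bond order that C3-C4 has made and the share of its change in bond order that C2-C1 has made, all at the transition state.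

How evenly do the two new bonds change in each member? The synchronicity at the transition state of the cyano member, 0.83, is larger than that at the transition state of the methyl member, 0.75. And where on the path does each saddle point stand? The transition state is early in both members.

Where does the step end? The drawn product of the cyano member, `N#C[C:6]1=[CH:9][CH2:3][C:4]([N+](=O)[O-])=[C:1](C(F)(F)F)[CH2:2]1`, has the same six-membered carbon ring as that of the methyl member, with the cyano group on C6. For the two ends of the step, the reaction energy in electronic energy between the separate, relaxed molecules of the two sides at ωB97M-V/def2-TZVP//B3LYP-D3(BJ)/def2-SVP in the gas phase for the methyl member, -87.3 kcal/mol, is lower than that for the cyano member, -85.1 kcal/mol.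

A second pair of barriers stands beside the first, for the reader to set against it: the barrier in electronic energy above the separated molecules at B3LYP-D3(BJ)/def2-SVP in the gas phase for the methyl member, 2.2 kcal/mol, is lower than that for the cyano member, 5.6 kcal/mol.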